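Let us start with what the drawing gives us. The reactant is `O[c:1]1[cH:7][nH:3][cH:6][n:2]1`, a five-membered ring with two nitrogens. C1 carries the hydroxyl group and sits between N2 and C7. C7 carries H7 and is bonded on its other side to N3, the nitrogen that bears a hydrogen. C6 sits between the two nitrogens. With labels, the step is `O[c:1]1[n:2][cH:6][nH:3][cH:7]1>>O[C@H:1]1[N:2]=[CH:6][NH+:3]=[C-:7]1`.

Two bonds change as drawn. C7-H7 breaks and C1-H7 forms. The hydrogen moves from one ring carbon to its neighbour, so the reacting atoms C1, C7 and H7 make a ring of three atoms at the transition state. In the product `O[C@@H:1]1[C-:7]=[NH+:3][CH:6]=[N:2]1`, C1 has four substituents, C7 is drawn with a negative formal charge and N3 with a positive one.

What would we expect from the structures alone? The forecaster reasoned that the product gives up the cyclic delocalisation of the reactant and acquires formal charges. It reasoned that the hydroxyl group on C1 and the delocalisation of the charged pair would not make up for that cost. The barrier was therefore expected to be very large. The forecaster pictured a bridged geometry with the hydrogen over the carbon-carbon bond, with both partial bonds long. It reasoned that so costly a step should have a transition state that looks like the product, so it expected a late transition state. The forecaster thought that the breaking bond would lead and that the new bond would come afterwards. It also expected a single stage with no intermediate.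

Now we walk the path, and we need our conventions on the board: the level is B3LYP-D3(BJ)/def2-SVP in the gas phase and the energies are given in electronic energy, unless something else is named; a barrier is counted from the minimum at the reactant end of the path. Also, bond orders are Wiberg bond orders in the IAO basis.

We look at the hydrogen near the reactant end of the stretch and ask where it stands between its two carbons. The calculation gives this much: 22% into the stretch of the path in which the bonds change, the electronic energy at B3LYP-D3(BJ)/def2-SVP in the gas phase stands at 55.0 kcal/mol above the minimum at the reactant end of the path; C1-H7 is 1.56 Å long (bond order 0.16), C7-H7 is 1.19 Å long (0.76).

Next we ask where the top lies. In the calculation, the transition state comes at 56% of the stretch of the path in which the bonds change. On its position, the blind forecast that the transition state would be late holds: judged by how far the bond changes have come, the transition state is late.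

How high is the top? For the path itself the calculation gives a 69.6 kcal/mol barrier in electronic energy above the minimum at the reactant end of the path at B3LYP-D3(BJ)/def2-SVP in the gas phase. Beside it stands a 64.9 kcal/mol barrier in electronic energy above the minimum at the reactant end of the path at ωB97M-V/def2-TZVP//B3LYP-D3(BJ)/def2-SVP in the gas phase. On the height, the blind forecast of 70.0 kcal/mol for the barrier in electronic energy above the minimum at the reactant end of the path at B3LYP-D3(BJ)/def2-SVP in the gas phase came out 0.4 kcal/mol too high, which counts as a hit.

Then the question of the two bonds to H7. According to the calculation, at the transition state, C7-H7 and C1-H7 are about equally far along. On the sequence, the blind forecast that C7-H7 would change before C1-H7 along the path stays open: the calculation does not settle it.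

Now we go on toward the product end and look again at the same two distances and at the energy there. By the calculation, 95% into the stretch of the path in which the bonds change, the electronic energy at B3LYP-D3(BJ)/def2-SVP in the gas phase stands at 65.3 kcal/mol above the minimum at the reactant end of the path; C1-H7 is 1.14 Å long (bond order 0.81), C7-H7 is 1.88 Å long (0.08).

What remains is the shape of the path as a whole: the blind forecast that the path would run in one stage holds: the path runs in one stage.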